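The forecaster thought at once of an acyl shift. The reactant `CC1=[C:4]([CH:7]=[C:8]=O)[C:6](=O)C1` carries a ketene group on a four-membered ring, and the product `CC1=[C:4]=[CH:7][C:8](=O)[C:6](=O)C1` is a six-membered ring with two neighbouring ketone groups. Read off the drawn structures, C6 is the carbonyl carbon of the small ring, C4 is the ring carbon that bears the side chain, C7 is the carbon with one hydrogen, and C8 is the central carbon of the ketene group. C6-C4 breaks and C6-C8 forms, so C6 leaves one end of the chain of C4, C7 and C8 and arrives at the other. C7-C4 rises to a double bond, and C8-C7 drops to a single bond. The reacting atoms C4, C7, C8 and C6 make up a ring of four atoms at the saddle point.

The forecaster reasoned that opening the small ring should help the reaction along. It reasoned that the ketene carbon should take up a new bond from a carbonyl carbon readily. Against this, the forecaster argued that an allene inside the new ring and two adjacent carbonyl carbons would weigh on the product. The forecaster pictured the migrating carbon passing through a place roughly equidistant from its old and its new partner, and it expected a demanding climb from that. The ketene was thought to ease this climb relative to a plain alkene. The breaking bond was expected to be clearly stretched at the saddle point. The forming bond was expected to remain the longer of the two, since the forecaster pictured a bent approach to the ketene carbon. With two partial bonds of like length and neither side of the reaction strongly ahead in energy, the forecaster concluded that the saddle point should lie near the middle of the path.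

Geometry comes before energy. In the optimised reactant the bond of the small ring appears as C6-C4 measuring 1.49 Å at the reactant end of the path, and the saddle point has C6-C4 measuring 2.27 Å at the transition state. On this distance, the forecast of 2.05 Å for C6-C4 came out 0.22 Å too short. The new contact is found as C6-C8 measuring 2.24 Å, on the way to C6-C8 measuring 1.59 Å at the product end of the path. The blind forecast of 2.20 Å for C6-C8 at the transition state came out 0.04 Å too short, which counts as a hit.

How far have the bonds changed by then? A convention is needed here: by bond order is meant the Wiberg bond order in the IAO basis, by charge the IAO charge, at B3LYP-D3(BJ)/def2-SVP. The calculation assigns a bond order of 0.21 for C6-C4 at the transition state and a bond order of 0.32 for C6-C8. Within the chain it gives a bond order of 1.41 for C7-C4 and a bond order of 1.32 for C8-C7. In terms of progress, C6-C4 has made 81% of its change in bond order, while C6-C8 has made 36% of its change in bond order. For the pair, the two forming and breaking bonds have made 59% of their change in bond order on average. As to where the saddle point lies, the blind forecast that the transition state would be central holds: the transition state is central.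

The energy remains, and its convention reads as follows: the level is ωB97M-V/def2-TZVP//B3LYP-D3(BJ)/def2-SVP in the gas phase and the energies are given in electronic energy, unless something else is named; a barrier is counted from the minimum at the reactant end of the path. Between the two minima the computed change is a reaction energy of 26.9 kcal/mol in electronic energy between the minima at the two ends of the path at ωB97M-V/def2-TZVP//B3LYP-D3(BJ)/def2-SVP in the gas phase. At this level the reaction is more uphill than the forecaster supposed when it put neither side strongly ahead in energy. The climb to the saddle point comes out as a 77.5 kcal/mol barrier in electronic energy above the minimum at the reactant end of the path at ωB97M-V/def2-TZVP//B3LYP-D3(BJ)/def2-SVP in the gas phase. For that height, the blind forecast of 35.0 kcal/mol for the barrier in electronic energy above the minimum at the reactant end of the path at ωB97M-V/def2-TZVP//B3LYP-D3(BJ)/def2-SVP in the gas phase came out 42.5 kcal/mol too low.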